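As drawn in `Fc1cc(F)cc([C:2]#[N+:5][S-:4])c1.FC(F)(F)[C:8]#[CH:1]>>Fc1cc(F)cc(-[c:2]2[n:5][s:4][cH:1][c:8]2C(F)(F)F)c1`, C2 carries a phenyl ring with two fluorine atoms, each meta to the ring carbon bonded to C2, and C8 carries a trifluoromethyl group, while its alkyne partner C1 carries one hydrogen atom. The step drawn here, read from left to right, is a 1,3-dipolar cycloaddition of a nitrile sulfide to an alkyne.

The nitrile sulfide `Fc1cc(F)cc([C:2]#[N+:5][S-:4])c1` is a chain of three atoms, C2, N5 and S4. C2-N5 is drawn as a triple bond, N5 bears a formal positive charge and S4 a formal negative charge. S4 is the terminal atom of the chain and is bonded to N5 alone, whereas C2, at the other end, is bonded to N5 and to the fluorinated phenyl ring. The alkyne `[CH:1]#[C:8]C(F)(F)F` is a terminal one, with C8-C1 as its triple bond. No fluorine atom sits directly on a reacting atom in either molecule: the fluorine atoms of the aryl group stand on its ring carbons, and those of the trifluoromethyl group on that group's own carbon, which is bonded to C8.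

Two bonds form. C2-C8 joins the carbon end of the nitrile sulfide to the alkyne carbon with the trifluoromethyl group, and S4-C1 joins the sulfur end to the alkyne carbon with the hydrogen atom. Of the two ways to pair these ends, the equation draws this one alone. It states which atoms are bonded in the product and nothing on the timing of the two new bonds. No bond breaks: C2-N5 and C8-C1, each a triple bond on the left, remain as ring bonds of reduced order. The formal charges on N5 and S4 are absent from the drawn product. What is new in `Fc1cc(F)cc(-[c:2]2[n:5][s:4][cH:1][c:8]2C(F)(F)F)c1` is a five-membered ring with sulfur and nitrogen side by side, in which the fluorinated phenyl ring on C2 neighbours the trifluoromethyl group on C8.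

Both barriers count from the separated molecules, at B3LYP-D3(BJ)/def2-SVP, with geometries and harmonic frequencies of that level, as ideal gases at 298.15 K and 1 atm each; in this class two molecules meet at the saddle point. Added here are the changes in zero-point energy and thermal enthalpy and the entropy term, which is minus the temperature times the change in entropy. The barrier goes from 3.3 kcal/mol in electronic energy to 14.8 kcal/mol in free energy: by +11.5 kcal/mol. The entropy term alone comes to +11.2 kcal/mol: at the saddle point two molecules move as one unit, and free motion has turned into vibration. 337 reactions of the class are counted: their median correction is +12.0 kcal/mol, and four of five run from +10.6 kcal/mol to +13.8 kcal/mol; here it lies inside that range. A margin of 1.8 kcal/mol around the electronic barrier plus 12.0 kcal/mol took in at least four in five of these reactions: keep it for a further reaction. Here: 15.3 kcal/mol by the sum, 14.8 kcal/mol by the calculation: 0.5 kcal/mol apart, inside the margin.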